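`C[CH:5]=[N+:7]=[N-:8].COC(OC)/[CH:2]=[CH:6]/C`

Five atoms make up the ring in which the bonds change: C5, N7 and N8 from one molecule, C2 and C6 from the other. The reaction as drawn is `C[CH:5]=[N+:7]=[N-:8].COC(OC)/[CH:2]=[CH:6]/C>>COC(OC)[C@@H:2]1[N:8]=[N:7][C@H:5](C)[C@H:6]1C`. The step drawn here, read from left to right, is a 1,3-dipolar cycloaddition of a diazo compound to an alkene.

In the diazo compound `C[CH:5]=[N+:7]=[N-:8]`, C5 carries a methyl group and a hydrogen and is doubly bonded to N7, which bears a formal positive charge. N8 stands at the end of the chain with a formal negative charge. In the alkene `C/[CH:6]=[CH:2]/C(OC)OC`, C2 and C6 are joined by a double bond. C6 carries a methyl group, and C2 carries a carbon with two methoxy groups on it.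

The two sides of the arrow show which bonds must change. Two bonds form, C5-C6 and N8-C2, and they close the ring. C6-C2 drops to a single bond, and so does C5-N7. Neither reactant holds a ring, and the only ring in the step is the one these atoms close. In the drawn product, N7 and N8 stand side by side in that ring, joined by a double bond and free of formal charge, and the carbon with the two methoxy groups stays outside it.

The distances to watch along the path are C5-C6 and N8-C2. Unless something else is named, barriers are counted from the complex of the two partners and given in electronic energy, in the gas phase, at B3LYP-D3(BJ)/def2-SVP. The bond orders are of Wiberg's kind, in the IAO basis. Take the atom pairs C5 and C6, N8 and C2. The point at 2% of the stretch of the path in which the bonds change has an electronic energy at B3LYP-D3(BJ)/def2-SVP in the gas phase of 7.3 kcal/mol above the complex of the two partners, with 2.67 Å for C5-C6 (bond order 0.06), 2.64 Å for N8-C2 (0.05).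

Where on the path does the transition state lie? 37% of the stretch of the path in which the bonds change lies before the transition state.

How high is the climb to it? The climb comes out as a barrier of 15.5 kcal/mol at B3LYP-D3(BJ)/def2-SVP in the gas phase, in electronic energy, above the complex of the two partners, with a barrier of 17.4 kcal/mol at ωB97M-V/def2-TZVP//B3LYP-D3(BJ)/def2-SVP in the gas phase, in electronic energy, above the complex of the two partners beside it.

How far have the two forming bonds come at the transition state? Early or late is judged here by the bond orders: on average the two forming bonds have come 32% of their way at the transition state (early under 40%, late over 60%), which makes it early; the place on the way, in per cent of the stretch, is a second measure.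

The path runs in one stage. The next point to take up lies beyond the transition state, and the atoms to watch are again C5, C6, N8 and C2. The point at 51% of the stretch of the path in which the bonds change has an electronic energy at B3LYP-D3(BJ)/def2-SVP in the gas phase of 12.5 kcal/mol above the complex of the two partners, with 2.05 Å for C5-C6 (bond order 0.57), 2.19 Å for N8-C2 (0.45). From the point at 51% of that stretch the energy has 41.9 kcal/mol yet to fall to the minimum at the product end of the path. The whole step comes out with a reaction energy of -29.4 kcal/mol at B3LYP-D3(BJ)/def2-SVP in the gas phase, in electronic energy, between the minima at the two ends of the path. On the same geometries the more reliable ωB97M-V/def2-TZVP gives this step a reaction energy of -36.9 kcal/mol.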